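Which bonds have to be made and broken in the step `O=c1o[cH:8][cH:5][cH:9][cH:1]1.C[C:3](c1ccc(F)cc1)=[CH2:6]>>C[C@@:3]1(c2ccc(F)cc2)[C@H:8]2OC(=O)[C@H:1]([CH:9]=[CH:5]2)[CH2:6]1`, and what barrier does the calculation give for it?

The step drawn here, read from left to right, is a Diels-Alder reaction of a 2-pyrone with an alkene.

Two bonds have to be made, C1-C6 and C8-C3, and no bond has to be broken outright. C1-C9 drops to a single bond. C5-C8 drops to a single bond. C6-C3 drops to a single bond. C9-C5 rises to a double bond.

The diene is the pyrone, a six-membered ring of five carbons and one oxygen. Read round the ring from the carbonyl carbon, the atoms are the ring oxygen, C8, C5, C9 and C1, and C1 closes back onto the carbonyl carbon. The double bonds are drawn between C1 and C9 and between C5 and C8, and each of these four carbons carries one hydrogen. The diene ends differ: C8 bears the ring oxygen, and C1 bears the carbonyl carbon.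

The alkene has two different ends as well. C3 carries a methyl group and a fluorophenyl group, with the fluorine para to C3, and C6 is a methylene end with two hydrogens. The methylene end C6 bonds to C1, and the substituted carbon C3 bonds to C8.

New in the product is a six-membered carbocycle through C1, C6, C3, C8, C5 and C9, bridged between C1 and C8 by the intact lactone unit. C3 now bears the methyl group, the fluorophenyl group, C6 and C8. C8 bears the ring oxygen, a hydrogen, C3 and C5, and C1 bears the carbonyl carbon, a hydrogen, C9 and C6.

Both barriers are electronic energies in the gas phase, counted from the separated molecules, on geometries from B3LYP-D3(BJ)/def2-SVP.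

Between M06-2X/def2-TZVP and ωB97M-V/def2-TZVP this step's barrier moves by +0.1 kcal/mol: from 21.1 kcal/mol to 21.2 kcal/mol.

The 36 steps of its class computed alike show 0.0 kcal/mol in the median for that change, eight of ten between -0.4 kcal/mol and +0.5 kcal/mol: this step lies inside that span.

Between M06-2X/def2-TZVP and ωB97M-V/def2-TZVP the class's median move is small, 0.0 kcal/mol: on a next step of this class computed alike it is the allowance that counts: 0.5 kcal/mol around the barrier at M06-2X/def2-TZVP with the median added, as in eight of ten or more of these steps.

On this step itself 21.1 kcal/mol with the median added gives 21.1 kcal/mol, 0.1 kcal/mol from the 21.2 kcal/mol at ωB97M-V/def2-TZVP: within that allowance; taken as it is, the barrier at M06-2X/def2-TZVP misses that at ωB97M-V/def2-TZVP by 0.1 kcal/mol; this step is one of the 36 steps counted.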